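On seeing `COCNNC(N)=O` set beside `[H]/N=[NH+]\[CH-]OC` and `NC=O`, the forecaster pictured a fragmentation in which a hydrogen would travel from a saturated carbon to a carbonyl carbon. The forecaster reasoned that the hydrogen would move with the character of a hydride. It reasoned that the methoxy group on the carbon giving up the hydrogen should make that hydrogen easier to release, and that the carbonyl carbon should be ready to accept it. Against this, the forecaster argued that a hydrogen shift through so small a ring would offer the migrating atom a poor geometry. It thought that the amino group on the carbonyl carbon would damp the readiness of that carbon to take up the hydrogen. The forecaster judged that the products, a neutral amide and a charge-separated dipole, should lie above the reactant in energy in the gas phase. From this the forecaster inferred that the climb would be costly and that the transition state should come late. It expected the hydrogen to stand closer to the carbonyl carbon than to the carbon it leaves, with the old bond to hydrogen stretched and the new one approaching its final length.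

The drawn structures fix the bookkeeping of the step, written with labels as `CO[CH2:1][NH:3][NH:4][C:5](N)=O>>[H]/[N:4]=[NH+:3]\[CH-:1]OC.N[CH:5]=O`. H1 starts on C1, the carbon that carries the methoxy group and is joined to N3. N3 is joined to N4, and N4 to the carbonyl carbon C5, which also bears the amino group. In the step C1-H1 breaks, C5-H1 forms, and N4-C5 breaks. The atoms C1, N3, N4, C5 and H1 thus make up a ring of five atoms at the transition state. Formamide departs with the former H1 on C5. The other fragment is drawn with a negative formal charge on C1, a positive formal charge on N3 and a double bond between the two nitrogen atoms.

The geometry of the saddle point comes next, beginning with the bond that receives the hydrogen. For this bond the calculation gives a C5-H1 distance of 1.31 Å at the transition state, against a C5-H1 distance of 1.12 Å at the product end of the path. On this length, the blind forecast of 1.32 Å for C5-H1 at the transition state came out 0.01 Å too long, which counts as a hit. The bond that releases the hydrogen starts with a C1-H1 distance of 1.11 Å at the reactant end of the path, and the calculation gives a C1-H1 distance of 1.52 Å at the transition state. On this second length, the forecast of 1.42 Å for C1-H1 came out 0.10 Å too short, which counts as a hit. The link between the hydrazine nitrogen and the carbonyl carbon begins with an N4-C5 distance of 1.39 Å at the reactant end of the path and stands with an N4-C5 distance of 2.05 Å at the transition state. The stationary point has a single imaginary frequency of 964i cm-1. In that mode the hydrogen carries the motion: of the stretching of the three forming and breaking bonds in the imaginary mode, C5-H1 makes up 48%, and of the stretching of the three forming and breaking bonds in the imaginary mode, C1-H1 makes up 48%.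

How far has each bond come at this geometry? In what follows, the bond orders are of Wiberg's kind, in the IAO basis and the charges are IAO charges, at B3LYP-D3(BJ)/def2-SVP. By this count the calculation finds that C5-H1 has made 62% of its change in bond order at the transition state, and that C1-H1 has made 62% of its change in bond order. For the bond to nitrogen, N4-C5 has made 65% of its change in bond order. Over the set, the three forming and breaking bonds have made 63% of their change in bond order on average, and the calculation gives a synchronicity of 0.98 at the transition state. The bond C1-N3, drawn single on both sides of the equation, shows a C1-N3 bond order of 1.25 at the transition state. As for the course of the path, the path runs in one stage. On the position of the saddle point along that path, the blind forecast that the transition state would be late holds: the transition state is late.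

What remains is the height of the climb. For the energies, barriers are counted from the minimum at the reactant end of the path; unless something else is named they are given in electronic energy, in the gas phase, at ωB97M-V/def2-TZVP//B3LYP-D3(BJ)/def2-SVP. Between the two ends the calculation gives a reaction energy of 41.6 kcal/mol in electronic energy between the minima at the two ends of the path at ωB97M-V/def2-TZVP//B3LYP-D3(BJ)/def2-SVP in the gas phase. For the climb itself the calculation gives a 76.8 kcal/mol barrier in electronic energy above the minimum at the reactant end of the path at ωB97M-V/def2-TZVP//B3LYP-D3(BJ)/def2-SVP in the gas phase. On this height, the blind forecast of 46.0 kcal/mol for the barrier in electronic energy above the minimum at the reactant end of the path at ωB97M-V/def2-TZVP//B3LYP-D3(BJ)/def2-SVP in the gas phase came out 30.8 kcal/mol too low.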